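Start with what is drawn. One molecule, `C=C[C:8]#[N+:5][O-:4]`, is a nitrile oxide: a chain of C8, N5 and O4, with a formal positive charge on N5 and a formal negative charge on O4. A vinyl group stands on C8, and O4 carries no substituent at all. The other molecule, `C[C:3](C)=[CH:2]Cl`, is an alkene with two different ends. C3 bears two methyl groups. C2 bears one hydrogen and the chlorine.

Which atoms can meet? The two ends of the chain, C8 and O4, must each find one alkene carbon, and there are two ways to pair them. Each pairing closes a five-membered ring, and in each the C3-C2 double bond drops to a single bond.

On the chloro-bearing carbon at oxygen path, C8-C3 forms and O4-C2 forms: `C=C[C:8]#[N+:5][O-:4].C[C:3](C)=[CH:2]Cl>>C=C[C:8]1=[N:5][O:4][C@H:2](Cl)[C:3]1(C)C`. The product, `C=C[C:8]1=[N:5][O:4][C@H:2](Cl)[C:3]1(C)C`, has the chlorine on the ring carbon bound to O4 and the two methyl groups on the ring carbon bound to C8.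

On the chloro-bearing carbon at carbon path, C8-C2 forms and O4-C3 forms: `C=C[C:8]#[N+:5][O-:4].C[C:3](C)=[CH:2]Cl>>C=C[C:8]1=[N:5][O:4][C:3](C)(C)[C@H:2]1Cl`. The product, `C=C[C:8]1=[N:5][O:4][C:3](C)(C)[C@H:2]1Cl`, has the two methyl groups on the ring carbon bound to O4 and the chlorine on the ring carbon bound to C8. In both products the vinyl group stays on C8, and the ring holds a double bond between C8 and N5.

Which pairing should have the lower barrier? The forecaster reasoned that the vinyl group would make C8 the encumbered end of the dipole. It reasoned that O4 would be the open end. The forecaster argued that joining C8 to C3 would press the two methyl groups against the vinyl group and the forming ring. It thought that joining C8 to C2 would bring only a hydrogen and a chlorine to that end. It thought that O4 would tolerate the carbon with the two methyl groups far better. The forecaster judged that the electronic bias of the chlorine and the methyl groups would be small and partly cancelling. The forecaster expected that the chloro-bearing carbon at carbon path would have the lower barrier. It guessed a size for the gap as well.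

Unless something else is named, an energy here is an electronic energy at ωB97M-V/def2-TZVP on geometries from B3LYP-D3(BJ)/def2-SVP in the gas phase, and a barrier is counted from the separated molecules. The blind forecast that the chloro-bearing carbon at carbon path would have the lower barrier holds: the barrier in electronic energy above the separated molecules at ωB97M-V/def2-TZVP//B3LYP-D3(BJ)/def2-SVP in the gas phase on the chloro-bearing carbon at carbon path, 15.5 kcal/mol, is lower than that on the chloro-bearing carbon at oxygen path, 19.5 kcal/mol. As for the size of the gap, the blind forecast of 2.5 kcal/mol for the gap by which the chloro-bearing carbon at carbon path would lie below the other, both barriers taken in electronic energy above the separated molecules at ωB97M-V/def2-TZVP//B3LYP-D3(BJ)/def2-SVP in the gas phase, came out 1.5 kcal/mol too small, which counts as a hit.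

What do the two saddle points look like? Each path passes through one transition state whose reacting atoms form a ring of five atoms: C8, N5, O4, C2 and C3. Each holds the same two kinds of new contact, one from C8 to an alkene carbon and one from O4 to the other alkene carbon.

How far have these bonds come? By bond order is meant the Wiberg bond order in the IAO basis, at B3LYP-D3(BJ)/def2-SVP. The transition state is early in both paths. The optimised structures have lengths of 2.19 Å for C8-C3 and 2.33 Å for O4-C2 at the transition state of the chloro-bearing carbon at oxygen path, and lengths of 2.19 Å for C8-C2 and 2.36 Å for O4-C3 at the transition state of the chloro-bearing carbon at carbon path. The two paths are about the same in the mean share of their change in bond order that the two forming bonds have made and the synchronicity, all at the transition state.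

Where do the two paths stand once they are set side by side? In the calculation, the barrier in electronic energy above the separated molecules at ωB97M-V/def2-TZVP//B3LYP-D3(BJ)/def2-SVP in the gas phase of the chloro-bearing carbon at carbon path lies 4.0 kcal/mol below that of the chloro-bearing carbon at oxygen path. The chloro-bearing carbon at carbon path is favoured over the chloro-bearing carbon at oxygen path, of the paths computed.

How do the two products compare? Computed for the two ring products, the reaction energy in electronic energy between the separate, relaxed molecules of the two sides at ωB97M-V/def2-TZVP//B3LYP-D3(BJ)/def2-SVP in the gas phase on the chloro-bearing carbon at oxygen path, -48.8 kcal/mol, is higher than that on the chloro-bearing carbon at carbon path, -51.1 kcal/mol.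

One question remains: what do the barriers come to on the energies of the geometry calculation itself? The calculation has a second pair of values: the barrier in electronic energy above the separated molecules at B3LYP-D3(BJ)/def2-SVP in the gas phase on the chloro-bearing carbon at oxygen path, 14.6 kcal/mol, is higher than that on the chloro-bearing carbon at carbon path, 10.6 kcal/mol.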